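`CO[C:6]1=[N:3][C@H:5](C2OCCO2)[CH2:7]1>>CO[C:6](/[N:3]=[CH:5]/C1OCCO1)=[CH2:7]`

`CO[C:6]1=[N:3][C@H:5](c2ccncc2)[CH2:7]1>>CO[C:6](/[N:3]=[CH:5]/c1ccncc1)=[CH2:7]`

Taken from left to right as drawn, the one reaction is a four-electron ring opening of a 1-azetine and so is the other.

The single change between the two structures is one group. The 1,3-dioxolan-2-yl member carries a saturated ring of five atoms with two oxygens, joined through the carbon between those oxygens; the 4-pyridyl member carries a pyridine ring, joined through the carbon opposite its nitrogen. On the left-hand side of each reaction stands a four-membered ring of N3, C5, C7 and C6, with a double bond between C6 and N3 and a methoxy group on C6. On the right-hand side of each stands an open chain: the methylene C7, then C6 with its methoxy group, then N3, then C5 with the changed group at the other end. In both members, C7-C5 breaks and the ring is gone. C7-C6 rises to a double bond, N3-C5 rises to a double bond, and C6-N3 drops to a single bond. The changed group sits directly on C5 on both sides, on an atom whose bonds change: at the left, C5 is a ring atom and one end of the bond that breaks; at the right, it is the carbon end of the new carbon-nitrogen double bond.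

Only the level changes; the reaction energies stay electronic and in the gas phase; a difference of 1.0 kcal/mol or less is too close to call; above that, the lower reaction energy is the more negative or less positive one; reactants and products keep the structures optimised at B3LYP-D3(BJ)/def2-SVP, at whichever level their energy is computed; a reaction energy is, for both members, the difference between the reactant and the product, each at its lowest located minimum, left-hand side subtracted from right-hand side.

The 1,3-dioxolan-2-yl member has a reaction energy of 7.0 kcal/mol at M06-2X/def2-TZVP, the 4-pyridyl member one of -0.3 kcal/mol: the 4-pyridyl member is lower in reaction energy by 7.3 kcal/mol.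

At ωB97M-V/def2-TZVP, 9.1 kcal/mol is computed as the reaction energy of the 1,3-dioxolan-2-yl member, 2.4 kcal/mol as that of the 4-pyridyl member; the difference comes to 6.7 kcal/mol, and the lower value belongs to the 4-pyridyl member.

The difference, the 4-pyridyl member's reaction energy less the 1,3-dioxolan-2-yl member's, is itself a reaction energy: that of a formal exchange, the 4-pyridyl member's reaction run forwards and the 1,3-dioxolan-2-yl member's run backwards.

The shifts from M06-2X/def2-TZVP to ωB97M-V/def2-TZVP are +2.1 kcal/mol (the 1,3-dioxolan-2-yl member) and +2.7 kcal/mol (the 4-pyridyl member); the difference between the two changes by 0.6 kcal/mol, from -7.3 kcal/mol to -6.7 kcal/mol.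

For 399 pairs from 336 reactions of the class, by size, reaction energies shift by 2.1 kcal/mol in the median and differences change by 0.2 kcal/mol; eight in ten differences change by no more than 0.6 kcal/mol; a lower member is named at M06-2X/def2-TZVP in 296 pairs; at ωB97M-V/def2-TZVP that member stays lower in 273, gives way in none, and the call is too close in 23; this pair was itself counted.

Looking ahead to the next pair of this class, the difference at M06-2X/def2-TZVP is kept as the estimate at ωB97M-V/def2-TZVP, with 0.6 kcal/mol either way covering eight cases out of ten; of the 296 ranked pairs the ranking survives in 273; one reaction energy alone shifts by 2.1 kcal/mol in the median, at least double the 0.2 kcal/mol of a difference; the counts compare one setting with the other and give no verdict on either level.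

In this pair the difference changes by 0.6 kcal/mol, within the rule's 0.6 kcal/mol; at M06-2X/def2-TZVP as at ωB97M-V/def2-TZVP, the lower reaction energy belongs to the 4-pyridyl member.

How often such an estimate holds was counted on some computed cases of the class; for further cases it may hold less often.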